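The step as drawn is `C[c:8]1[n:6]o[c:4](CO)[cH:5]1>>C[C:8]1=[CH:5][C:4]2(CO)O[N:6]12`: a methyl group sits on C8, a hydroxymethyl group sits on C4, and C5, bonded to both of these carbons, bears one hydrogen.

This step is classed by the bonds that change in it: a carbon-nitrogen bond forms, an aromatic carbon-carbon bond becomes a double bond, an aromatic carbon-carbon bond becomes a single bond, an aromatic carbon-nitrogen bond becomes a single bond, an aromatic carbon-oxygen bond becomes a single bond and an aromatic nitrogen-oxygen bond becomes a single bond; the other members are steps that start from one molecule, taken from two public data sets and computed anew, that share this pattern. In the steps of one class the same bonds change and the same ones share an atom; the members have at most 10 non-hydrogen atoms.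

What is the reactant? It is an isoxazole, a five-membered ring that runs through C8, N6, the ring oxygen, C4 and C5. N6 carries no substituent; its two ring neighbours are C8 and the oxygen. C4 is bonded to the oxygen, to C5 and to the carbon of the hydroxymethyl group.

Which bonds change? In the reactant, C4 and N6 are linked through the ring oxygen, and a direct bond between them is the one that is new: C4-N6 forms. C4-C5 drops to a single bond. C8-N6 drops to a single bond. C8-C5 rises to a double bond.

What is new in the product? The product `C[C:8]1=[CH:5][C:4]2(CO)O[N:6]12` is a bicycle with C4-N6 as the bond shared by its two rings: a three-membered ring closed by the oxygen and a four-membered ring closed by C5 and C8. C4 now bears four non-hydrogen neighbours, the oxygen, N6, C5 and the hydroxymethyl carbon. N6 now bears three, the oxygen, C4 and C8, each by a single bond.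

One level throughout, B3LYP-D3(BJ)/def2-SVP, geometries and harmonic frequencies included; 298.15 K, an ideal gas at 1 atm; in this class one molecule passes through the saddle point; each barrier is taken from the minimum at the reactant end of the path. Three terms lead from the electronic barrier to the free energy of activation: zero-point energy, thermal enthalpy, and minus the temperature times the entropy, each as a change. For this step the calculation gives 93.9 kcal/mol in electronic energy and 89.9 kcal/mol in free energy: its correction is -4.0 kcal/mol. By itself the entropy term is -0.4 kcal/mol: on one molecule's way to the saddle point, translation and nearly all rotation stay as they were. Among 32 steps of this class the correction runs from -4.0 kcal/mol to -2.4 kcal/mol in four cases of five, with -3.5 kcal/mol as its median; the step told here lies at the lower end of that range. With 3.5 kcal/mol taken off, the electronic barrier met the barrier in free energy within 1.1 kcal/mol in at least four of five counted steps; the same serves for a further step of the class. Tried on this step: 93.9 kcal/mol with 3.5 kcal/mol taken off comes to 90.4 kcal/mol; the calculation gives 89.9 kcal/mol: 0.5 kcal/mol off, inside the margin.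

How often such an estimate holds was counted on some computed cases of the class; for further cases it may hold less often.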